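A: Start with the four-membered ring as drawn, `C[Si](C)(C)[C@@H:9]1[C:6](=O)[CH:5]=[C:2]1c1ccoc1`. Its ring atoms are C9, C6, C5 and C2. C9 carries the trimethylsilyl group and a hydrogen, and it is bonded to the carbonyl carbon C6. C5 carries only a hydrogen, and a double bond joins it to C2, which carries the furyl ring.

B: Which bonds change when it opens?

A: C6-C9 breaks, and C6 becomes the central carbon of a ketene. C6-C5 rises to a double bond, C2-C9 rises to a double bond, and C5-C2 drops to a single bond.

B: Both paths change those bonds. Where is the fork?

A: It lies in the new double bond between C2 and C9. C9 ends with the trimethylsilyl group and a hydrogen. C2 ends with the furyl ring and the ketene arm. The Z-alkene path gives `C[Si](C)(C)/C=C(/C=C=O)c1ccoc1`, with the trimethylsilyl group cis to the furyl ring. The E-alkene path gives `C[Si](C)(C)/C=C(\C=C=O)c1ccoc1`, with that group cis to the ketene arm.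

B: What would one guess from the structures alone?

A: The forecaster reasoned that the silyl group would turn inward on the way to the E-alkene. It reasoned that the same group would turn outward on the way to the Z-alkene. The forecaster argued that the empty antibonding orbital of the carbon-silicon bond would overlap with the breaking C6-C9 bond on the inward turn. The forecaster thought that this overlap would stabilize the inward transition state. The forecaster expected that the growing ketene end would welcome a polarizable neighbour on the inside.

B: And the outward turn?

A: The forecaster thought that it would drive the silyl group toward the furyl ring. The forecaster judged that a linear ketene would leave room on the inside. The forecaster reasoned that the E-alkene path would have the lower barrier, and it guessed a figure for the gap.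

B: Now the barriers.

A: Energies are given in electronic energy at ωB97M-V/def2-TZVP//B3LYP-D3(BJ)/def2-SVP in the gas phase, unless something else is named, and a barrier is counted from the reactant at its lowest located minimum. The blind forecast that the E-alkene path would have the lower barrier holds: the barrier in electronic energy above the reactant at its lowest located minimum at ωB97M-V/def2-TZVP//B3LYP-D3(BJ)/def2-SVP in the gas phase on the Z-alkene path, 28.4 kcal/mol, is higher than that on the E-alkene path, 24.4 kcal/mol.

B: And the size of the gap?

A: The blind forecast of 3.0 kcal/mol for the gap by which the E-alkene path would lie below the other, both barriers taken in electronic energy above the reactant at its lowest located minimum at ωB97M-V/def2-TZVP//B3LYP-D3(BJ)/def2-SVP in the gas phase, came out 1.0 kcal/mol too small, which counts as a hit.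

B: Put the two paths side by side.

A: In the calculation, the barrier in electronic energy above the reactant at its lowest located minimum at ωB97M-V/def2-TZVP//B3LYP-D3(BJ)/def2-SVP in the gas phase of the Z-alkene path lies 4.0 kcal/mol above that of the E-alkene path. The E-alkene path is favoured over the Z-alkene path, of the paths computed.

B: What do the two transition states look like? How far has the breaking bond gone on each path, and where does the charge stand on its two carbons?

A: The charges are IAO charges and the bond orders are of Wiberg's kind, in the IAO basis, at B3LYP-D3(BJ)/def2-SVP. For that bond and its two carbons, the two paths are about the same in the share of its change in bond order that C6-C9 has made, the charge on C6 and the charge on C9, all at the transition state.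

B: What of the two ends of the step, the ring and the opened ketene?

A: Across the whole step, the reaction energy in electronic energy between the separate, relaxed molecules of the two sides at ωB97M-V/def2-TZVP//B3LYP-D3(BJ)/def2-SVP in the gas phase on the E-alkene path, 3.7 kcal/mol, and that on the Z-alkene path, 3.2 kcal/mol, are about the same.

B: One last probe. What does the geometry's own level give for the two barriers?

A: For the geometry's own level, the barrier in electronic energy above the reactant at its lowest located minimum at B3LYP-D3(BJ)/def2-SVP in the gas phase on the Z-alkene path, 25.6 kcal/mol, is higher than that on the E-alkene path, 22.3 kcal/mol.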